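The forecaster's first thought on seeing the two structures was what they should do to each other. The step as drawn runs `N#Cc1ccc([N:3]=[N+:2]=[N-:7])cc1.C[C:9]#[C:4]C(F)F>>C[c:9]1[n:7][n:2][n:3](-c2ccc(C#N)cc2)[c:4]1C(F)F`. The step drawn here, read from left to right, is a 1,3-dipolar cycloaddition of an azide to an alkyne. Partner A is `N#Cc1ccc([N:3]=[N+:2]=[N-:7])cc1`, which bears N2, N3 and N7, and partner B is `C[C:9]#[C:4]C(F)F`, which bears C4 and C9.

What can be read off the drawing? N3 carries the aryl ring with its para cyano group, N2 stands in the middle of the chain, and N7 is the terminal nitrogen. C9 bears the methyl group and C4 the difluoromethyl group. The new bonds are N3-C4 and N7-C9. The product is a five-membered ring of three nitrogens and two carbons.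

What would somebody with only these structures have to say about the height of the climb? The forecaster reasoned that the cyano group would lower the acceptor orbital of the azide. It reasoned that the difluoromethyl group would draw electron density from C4. The forecaster expected the fluorinated group to lower the barrier somewhat and expected the two substituents on the alkyne to raise it. From these effects the forecaster inferred one value for the barrier above the complex of the two partners. The forecaster reasoned that both forming bonds would still be long at the saddle point. It argued that an electronic mismatch should leave them unequal, with N7-C9 the shorter and N3-C4 the longer. The forecaster pictured both bonds as distant from their final lengths and the alkyne as only partly bent; it concluded that the transition state would be central.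

What has to be established before any of this can be tested? There must be a genuine saddle point. The optimised structure has a single imaginary frequency of 372i cm-1. Along the path the bonds change in one stage. Within that motion, N3-C4 makes up 28% of the stretching of the two forming bonds in the imaginary mode, and N7-C9 makes up 72% of the stretching of the two forming bonds in the imaginary mode.

How long are the forming bonds at that point? The structure has an N3-C4 distance of 2.24 Å at the transition state. The forecast of 2.30 Å for N3-C4 came out 0.06 Å too long, which counts as a hit. The partner bond comes out with an N7-C9 distance of 2.09 Å. The forecast of 2.12 Å for N7-C9 came out 0.03 Å too long, which counts as a hit. The yardstick for these distances is an N3-C4 distance of 1.37 Å at the product end of the path and an N7-C9 distance of 1.37 Å.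

A distance alone leaves open how much bonding is present, so the electrons have to be asked as well. By bond order is meant the Wiberg bond order in the IAO basis, by charge the IAO charge, at B3LYP-D3(BJ)/def2-SVP. The forming bonds show N3-C4 with a bond order of 0.25 at the transition state and N7-C9 with a bond order of 0.33. Within the two partners the calculation has N2-N7 with a bond order of 2.11 and C4-C9 with a bond order of 2.44. How far have the new bonds come? N3-C4 has made 21% of its change in bond order, and N7-C9 has made 25% of its change in bond order. The two forming bonds have made 23% of their change in bond order on average, with a synchronicity of 0.91 at the transition state. N7-C9 and N3-C4 are about equally far along at the transition state. On the look of the transition state, the blind forecast that the transition state would be central does not hold: the saddle point is early.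

Energies enter from here on. Unless the sentence names something else, read every energy as electronic energy at ωB97M-V/def2-TZVP on geometries from B3LYP-D3(BJ)/def2-SVP in the gas phase and every barrier as measured from the complex of the two partners. What do the frontier orbitals look like? Partner A has the HOMO of partner A at -6.9 eV at B3LYP-D3(BJ)/def2-SVP and the LUMO of partner A at -2.1 eV at B3LYP-D3(BJ)/def2-SVP. Partner B has the HOMO of partner B at -7.8 eV at B3LYP-D3(BJ)/def2-SVP and the LUMO of partner B at 0.2 eV at B3LYP-D3(BJ)/def2-SVP. The gap from the HOMO of partner A to the LUMO of partner B at B3LYP-D3(BJ)/def2-SVP, 7.2 eV, is larger than the gap from the HOMO of partner B to the LUMO of partner A at B3LYP-D3(BJ)/def2-SVP, 5.7 eV.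

Does any charge cross between the partners? Partner A has taken up 0.04 e of charge at the transition state, and partner B has given up 0.04 e of charge at the transition state. On the atoms themselves, N3 has -0.25 e on N3 at the reactant end of the path, then -0.18 e on N3 at the transition state. For C4 the path has -0.12 e on C4 at the reactant end of the path, then -0.08 e on C4 at the transition state.

What is at stake over the whole step? The calculation gives a -62.9 kcal/mol reaction energy at ωB97M-V/def2-TZVP//B3LYP-D3(BJ)/def2-SVP in the gas phase, in electronic energy, between the minima at the two ends of the path.

And how high is the pass itself? The computed answer is a barrier of 24.6 kcal/mol at ωB97M-V/def2-TZVP//B3LYP-D3(BJ)/def2-SVP in the gas phase, in electronic energy, above the complex of the two partners. The blind forecast of 23.0 kcal/mol for the barrier in electronic energy above the complex of the two partners at ωB97M-V/def2-TZVP//B3LYP-D3(BJ)/def2-SVP in the gas phase came out 1.6 kcal/mol too low, which counts as a hit.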